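`Cl[C:6]#[N+:1][O-:2].CC(C)(C)/[CH:8]=[CH:9]/[N+](=O)[O-]`

Start with the ring of five atoms in which the bonds change: C6, N1, O2, C8 and C9. You meet the same partner in every member, `[O-:2][N+:1]#[C:6]Cl`, and it brings C6, N1 and O2 as a chain of three atoms, with a chlorine on C6. The other partner brings C8 and C9 as a carbon-carbon double bond with a nitro group on C9, as in `CC(C)(C)/C=C/[N+](=O)[O-]`. Here is the whole step for the tert-butyl member: `Cl[C:6]#[N+:1][O-:2].CC(C)(C)/[CH:8]=[CH:9]/[N+](=O)[O-]>>CC(C)(C)[C@H:8]1[O:2][N:1]=[C:6](Cl)[C@@H:9]1[N+](=O)[O-]`. What forms? Two new bonds, C6-C9 and O2-C8, and they close the ring. Nothing breaks as drawn, C6-N1 drops from a triple to a double bond, and C9-C8 drops to a single bond. The product is a five-membered ring with oxygen bonded to nitrogen and the chlorine still on C6.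

What differs from member to member? Only the group on C8, the carbon that takes up O2. That group sits directly on a reacting atom, next to C9 with its nitro group. Four of the groups join C8 through a carbon atom: tert-butyl, cyclopropyl, isopropyl and ethyl. You can see the ring of three carbons of the cyclopropyl group in `O=[N+]([O-])/[CH:9]=[CH:8]/C1CC1`. The methoxy group joins C8 through an oxygen atom, as in `CO/[CH:8]=[CH:9]/[N+](=O)[O-]`. That gives you two sets of members by the atom on C8: carbon in four, oxygen in one.

How high is the barrier in each? A word on the energies: what follows is electronic energy at ωB97M-V/def2-TZVP on geometries from B3LYP-D3(BJ)/def2-SVP in the gas phase wherever nothing else is named, with each barrier counted from the separated molecules. In rising order of the barrier in electronic energy above the separated molecules at ωB97M-V/def2-TZVP//B3LYP-D3(BJ)/def2-SVP in the gas phase: the tert-butyl member, 7.8 kcal/mol, and the ethyl member, 8.1 kcal/mol, and the isopropyl member, 8.3 kcal/mol, and the methoxy member, 8.4 kcal/mol, and the cyclopropyl member, 8.7 kcal/mol, about the same. How wide is that spread? The calculation puts it at a range of 0.9 kcal/mol between the lowest and the highest value of the barrier in electronic energy above the separated molecules at ωB97M-V/def2-TZVP//B3LYP-D3(BJ)/def2-SVP in the gas phase in the series. Beside it stands a range of 1.0 kcal/mol between the lowest and the highest value of the barrier in electronic energy above the separated molecules at B3LYP-D3(BJ)/def2-SVP in the gas phase in the series.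

Which other quantity changes from member to member along with the barrier? Take the reaction energy. The calculation gives a reaction energy of -58.3 kcal/mol in electronic energy between the separate, relaxed molecules of the two sides at ωB97M-V/def2-TZVP//B3LYP-D3(BJ)/def2-SVP in the gas phase for the tert-butyl member. Beside it stands a reaction energy of -55.3 kcal/mol in electronic energy between the separate, relaxed molecules of the two sides at ωB97M-V/def2-TZVP//B3LYP-D3(BJ)/def2-SVP in the gas phase for the cyclopropyl member. You then meet a reaction energy of -57.8 kcal/mol in electronic energy between the separate, relaxed molecules of the two sides at ωB97M-V/def2-TZVP//B3LYP-D3(BJ)/def2-SVP in the gas phase for the isopropyl member. Next comes a reaction energy of -56.6 kcal/mol in electronic energy between the separate, relaxed molecules of the two sides at ωB97M-V/def2-TZVP//B3LYP-D3(BJ)/def2-SVP in the gas phase for the methoxy member. Then there is a reaction energy of -57.1 kcal/mol in electronic energy between the separate, relaxed molecules of the two sides at ωB97M-V/def2-TZVP//B3LYP-D3(BJ)/def2-SVP in the gas phase for the ethyl member.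

Now look at the transition state itself. A word on the terms: by bond order is meant the Wiberg bond order in the IAO basis, by charge the IAO charge, at B3LYP-D3(BJ)/def2-SVP. The transition state is early in all five members. Do the two new bonds keep pace with each other? Among the groups joined through carbon, at the transition state of the tert-butyl member, C6-C9 and O2-C8 are about equally far along, and C6-C9 and O2-C8 are about equally far along at the transition state of the cyclopropyl member. At the transition state of the isopropyl member, C6-C9 and O2-C8 are about equally far along, and O2-C8 and C6-C9 are about equally far along at the transition state of the ethyl member. Turn to the group joined through oxygen: C6-C9 has made 25% of its change in bond order at the transition state of the methoxy member, and O2-C8 has made 19% of its change in bond order.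

Where does the charge sit at that point? Begin with C8, the atom that carries the varied group. In rising order of the charge on C8 at the transition state: the cyclopropyl member, -0.06 e, and the isopropyl member, -0.06 e, and the tert-butyl member, -0.06 e, and the ethyl member, -0.05 e, about the same; the methoxy member, 0.13 e. What about O2, the atom that bonds to C8? In rising order of the charge on O2 at the transition state: the methoxy member, -0.35 e; the cyclopropyl member, -0.31 e, and the tert-butyl member, -0.31 e, and the ethyl member, -0.30 e, and the isopropyl member, -0.30 e, about the same. And C9, the carbon bearing the nitro group? In rising order of the charge on C9 at the transition state: the methoxy member, -0.17 e; the cyclopropyl member, -0.14 e, and the ethyl member, -0.14 e, and the isopropyl member, -0.14 e, and the tert-butyl member, -0.14 e, about the same.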